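Groups first, as drawn: `C[C:8](=O)[O:2][C:5](C(N)=O)=[CH2:6]>>C[C:8](=O)[CH2:6][C:5](C(N)=O)=[O:2]`. A class here gathers steps in which the same bonds change; in this step a carbon-carbon bond forms, a carbon-oxygen bond breaks, a carbon-oxygen single bond becomes a double bond and a carbon-carbon double bond becomes a single bond; its fellow members are steps that start from one molecule, from a public data set, recomputed here. The class takes in which changing bonds share an atom and leaves out all else in a structure; in size the members go up to 10 non-hydrogen atoms.

The reactant is an enol acetate. C8 is the carbonyl carbon of the acetyl group: it bears a methyl group and a doubly bonded oxygen, and its single bond runs to O2. O2 bridges that acetyl group and C5. C5 is a vinyl carbon with three partners: O2, the carbonyl carbon of the primary amide group, and C6 through the double bond. C6 is the methylene end of that double bond, with two hydrogens on it. C6 and C8 stand apart in the drawing, with C5 and O2 between them.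

In the step, C6-C8 forms and C8-O2 breaks. C5-O2 rises to a double bond, and C6-C5 drops to a single bond. At the saddle point the reacting atoms C5, C6, C8 and O2 form a ring of four atoms. The product, `C[C:8](=O)[CH2:6][C:5](=[O:2])C(N)=O`, holds the acetyl group on C6 through the new bond: C6 is now a methylene between the carbonyl carbons C8 and C5, and O2 is the ketone oxygen on C5, next to the amide group.

In this class one molecule passes through the saddle point; its barriers here are measured from the minimum at the reactant end of the path, at B3LYP-D3(BJ)/def2-SVP, gas phase, on that level's own geometries and harmonic frequencies. A barrier with zero-point energy is the electronic barrier plus the change in the energy that vibrations retain at absolute zero. The electronic barrier of this step, 43.5 kcal/mol, becomes 41.9 kcal/mol with zero-point energy: the correction amounts to -1.6 kcal/mol. 79 steps of the class are counted: their median correction is -2.3 kcal/mol, and four of five run from -3.1 kcal/mol to -1.4 kcal/mol; this step's correction lies inside that range. An estimate for a further step of the class: its electronic barrier with 2.3 kcal/mol taken off, give or take 0.9 kcal/mol; at least four counted steps in five bear that out. What the median correction gives here, 41.2 kcal/mol, misses the computed 41.9 kcal/mol by 0.7 kcal/mol: inside the margin.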